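`[Pd:5]([Cl:3])(<-[P:6](c1c(cccc1)-c1c(OC)cccc1OC)(C1CCCCC1)C1CCCCC1)[C@H:4]([CH2:1]c1c(cc2N(C(Nc3cnccc3)=O)CCc2c1)C)C(OC)=O`

The organic partner is a methyl ester chain held on Pd5 through C4, whose neighbour C1 bears a methyl-substituted indoline with a pyridyl urea on the ring nitrogen: `[Pd:5]([Cl:3])(<-[P:6](c1c(cccc1)-c1c(OC)cccc1OC)(C1CCCCC1)C1CCCCC1)[C@H:4]([CH2:1]c1c(cc2N(C(Nc3cnccc3)=O)CCc2c1)C)C(OC)=O>>[PdH:5]<-1(<-[P:6](C2CCCCC2)(C2CCCCC2)c2c(-c3c(cccc3OC)OC)cccc2)([Cl:3])<-[CH:4](C(=O)OC)=[CH:1]1c1c(cc2c(c1)CCN2C(Nc1cnccc1)=O)C`. What happens here is the loss of a beta hydrogen from a palladium alkyl to the metal. The ligands on Pd5 at the start include a dimethoxybiphenylyl dicyclohexylphosphine and chloride. Behind both geometries and energies stands a neural network potential, OrbMol v2. Arrows mark ligand atoms that lend electrons to the metal, and neighbouring carbons with arrows are held side-on as one unit. The drawing leaves it out, but at the start H1 and C1 are already held by Pd5, an agostic contact. By the drawing, Pd5-H1 forms, and C1-H1 breaks; C1 joins Pd5 as part of the bound alkene. At the end the two groups on the bound alkene stand on opposite sides of the double bond.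

A blind forecast, given the drawing, the type of step and a note on the start and no number, took the start for an already primed three-coordinate palladium alkyl, in which H1 needed only a short slide to reach the metal, without rotation or ligand loss, and it therefore looked for a small barrier. The forecaster reasoned that the large phosphine kept the metal electron-rich and low-coordinate, while its cyclohexyl groups changed little along this motion. Chloride seemed to the forecaster a suitable partner opposite the developing hydride. The aryl group on C1 was thought to carry the growing partial positive charge and later to conjugate with the new double bond, and the ester on C4 to make the alkene a good acceptor of back-donation, held firmly opposite the phosphine. Even so, the forecaster judged the agostic alkyl somewhat more stable than the hydride olefin complex, with crowding around the bound alkene adding to the cost. The forecast was therefore a slightly uphill step and a late saddle point lying near the end, with Pd5-H1 almost formed and C1-H1 well stretched.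

OrbMol v2 imitates ωB97M-V/def2-TZVPD, and a small network trained at that level on similar steps corrected its electronic energies. Zero-point energy is not part of the electronic energies, and a hydrogen moves in this step. Counting starts at the starting minimum, in gas-phase electronic energy. The computation shows an activation barrier of 1.9 kcal/mol. A single initial conformer lies behind the barrier. The second minimum sits 1.9 kcal/mol below the first. In one direction, forward or back, the barrier is near the error of the method. Set against these energies, the forecast receives two verdicts. For the barrier the guess was 6.0 kcal/mol, 4.1 kcal/mol too high, and the guess for the end minus the start, 4.0 kcal/mol, came out 5.9 kcal/mol too high.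

The geometry begins with the moving hydrogen. At the start C1-H1 is 1.23 Å, at the saddle point 1.67 Å, and Pd5-H1 moves from 1.55 Å at the saddle to 1.52 Å at the end. For C1-H1 at the transition state the guess came to 1.50 Å, 0.17 Å too short, and on Pd5-H1 at the transition state the forecaster said 1.60 Å, which is 0.05 Å too long. The remaining contacts complete the picture. Pd5-C1 is 2.30 Å at the start and 2.28 Å at the saddle, and Pd5-C4 is 2.04 Å at the start, 2.14 Å at the saddle point and 2.31 Å at the end. C4-C1 moves from 1.47 Å at the start to 1.41 Å at the saddle point and to 1.36 Å at the end. Pd5-P6 is 2.37 Å at the start, 2.31 Å at the saddle point and 2.26 Å at the end, and Pd5-Cl3 is 2.33 Å at the start, 2.38 Å at the saddle point and 2.41 Å at the end. The angle C4-Pd5-Cl3 goes from 93° at the start to 91° at the saddle and to 83° at the end. On Pd5, C4 lies opposite P6 at the start and the former H1 opposite Cl3 at the end; forms with the ligands rearranged were not computed. The remaining steps of the cycle were not calculated.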